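The forecaster's first thought on seeing `FC(F)(F)[c:1]1[n:6][n:5][n:2](C2OCCO2)[n:9]1>>FC(F)(F)[C:1]#[N+:9][N-:2]C1OCCO1.[N:6]#[N:5]` was that dinitrogen could leave only at the price of the ring. The step drawn here, read from left to right, is a loss of dinitrogen from a 2,5-disubstituted tetrazole to a nitrile imine.

The tetrazole is a five-membered ring of four nitrogens and one carbon, and it carries a second five-membered ring that holds two oxygens. Going round the tetrazole from the carbon, the atoms are C1, N6, N5, N2 and N9. The trifluoromethyl group sits on C1, and the ring with the two oxygens is joined to N2 through the carbon between those oxygens. Two ring bonds break, C1-N6 and N2-N5. N5 and N6 leave as dinitrogen, while C1, N9 and N2 remain as the chain of the nitrile imine.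

The forecaster reasoned that forming dinitrogen would drive the step, but that losing the ring and building a charge-separated dipole would be the cost. The forecaster expected the trifluoromethyl group to pull electron density from C1 and to keep the barrier from coming down. The group on N2 was thought to offer slight help at most, with no way of spreading the charge over itself. The forecaster concluded from this balance what the barrier should be.

For the geometry, the forecaster reasoned that so uphill a step should have a transition state that looks like the products, with both ring bonds stretched. A late transition state was therefore expected. The forecaster expected C1-N6 to be the longer of the two at that point, because its carbon must straighten toward a linear shape. N2-N5 should stay shorter, the forecaster argued, because that bond starts out shorter and stiffer.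

Now to the calculation, which locates a saddle point with a single imaginary frequency of 436i cm-1. The height of the climb comes next. What follows is electronic energy at ωB97M-V/def2-TZVP on geometries from B3LYP-D3(BJ)/def2-SVP in the gas phase wherever nothing else is named, with each barrier counted from the minimum at the reactant end of the path. Keeping the structures of the saddle point and of the minima on both sides as B3LYP-D3(BJ)/def2-SVP gave them, the barrier in electronic energy above the minimum at the reactant end of the path in the gas phase is 42.7 kcal/mol at B3LYP-D3(BJ)/def2-SVP, 41.8 kcal/mol at B3LYP/6-31G(d), 51.7 kcal/mol at PBE0-D3(BJ)/def2-SVP, 50.0 kcal/mol at ωB97X-D/def2-TZVP and 49.9 kcal/mol at ωB97M-V/def2-TZVP. The blind forecast of 43.0 kcal/mol for the barrier in electronic energy above the minimum at the reactant end of the path at ωB97M-V/def2-TZVP//B3LYP-D3(BJ)/def2-SVP in the gas phase was 6.9 kcal/mol too low. For the step as a whole, the calculation has a reaction energy of 22.0 kcal/mol in electronic energy between the minima at the two ends of the path at ωB97M-V/def2-TZVP//B3LYP-D3(BJ)/def2-SVP in the gas phase.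

Now the ring bonds, taken one at a time. Take C1-N6, which goes from a C1-N6 distance of 1.35 Å at the reactant end of the path to a C1-N6 distance of 1.78 Å at the transition state. The forecast of 2.05 Å for C1-N6 was 0.27 Å too long. The other ring bond, N2-N5, goes from an N2-N5 distance of 1.33 Å at the reactant end of the path to an N2-N5 distance of 2.29 Å at the transition state. The forecast of 1.80 Å for N2-N5 was 0.49 Å too short.

What does the motion across the saddle point look like? C1-N6 makes up 89% of the stretching of the two breaking bonds in the imaginary mode, and N2-N5 makes up 11% of the stretching of the two breaking bonds in the imaginary mode. And how does the whole passage run? The path runs in two stages through a single transition state, with no minimum between them. As for the sequence, along the path N2-N5 changes before C1-N6.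

How far have the bonds come at the saddle point? Charges are IAO charges and bond orders are Wiberg bond orders in the IAO basis, at B3LYP-D3(BJ)/def2-SVP. The optimised structure has a bond order of 0.52 for C1-N6 at the transition state and a bond order of 0.26 for N2-N5. C1-N6 has made 62% of its change in bond order, and N2-N5 has made 80% of its change in bond order. The two breaking bonds have made 71% of their change in bond order on average. The blind forecast that the transition state would be late holds: the transition state is late.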